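The 4-pyridyl member: `c1cc(/[CH:3]=[CH:9]\[CH2:6][O:5][C:2]#[N:4])ccn1>>c1cc([C@@H:3]([N:4]=[C:2]=[O:5])[CH:9]=[CH2:6])ccn1`

The isopropoxy member: `CC(C)O/[CH:3]=[CH:9]\[CH2:6][O:5][C:2]#[N:4]>>CC(C)O[C@@H:3]([CH:9]=[CH2:6])[N:4]=[C:2]=[O:5]`

As drawn, from left to right, either reaction is a [3,3]-sigmatropic rearrangement of an allylic cyanate or thiocyanate to an isocyanate or isothiocyanate.

What stays the same in the 4-pyridyl member and the isopropoxy member is the working part of each molecule: a three-carbon chain of C6, C9 and C3, with a cyanate group on its end carbon. C6 is a methylene carbon bonded to O5, O5 is bonded to C2, and C2 is tied to N4 by a triple bond. C9 and C3 share a double bond. In both reactions, N4-C3 forms and O5-C6 breaks, and the reacting atoms make a ring of six atoms at the transition state. Along the chain, C9-C3 drops to a single bond and C6-C9 rises to a double bond. In the cyanate unit, C2-O5 rises to a double bond and N4-C2 goes from triple to double.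

The one group that is changed sits on C3, an atom that gains a bond. In the 4-pyridyl member, C3 carries a pyridine ring, attached through the ring carbon opposite the ring nitrogen. In the isopropoxy member, C3 carries an isopropyl group through an oxygen atom. Each product is an isocyanate: C3 bears the changed group, a hydrogen, a vinyl group made of C9 and C6, and the isocyanate group of N4, C2 and O5.

Both kinds of energy rest on the geometries computed at B3LYP-D3(BJ)/def2-SVP, and the harmonic frequencies are computed there too; either member's barrier starts from the reactant at its lowest located minimum; no lower barrier is named where the two lie within 1.0 kcal/mol; the barriers are given at B3LYP-D3(BJ)/def2-SVP, in the gas phase, all of them; a free energy here means 298.15 K and an ideal gas at 1 atm for every molecule.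

In electronic energy the calculation gives 15.4 kcal/mol for the 4-pyridyl member and 9.3 kcal/mol for the isopropoxy member; between the two lies a gap of 6.1 kcal/mol, the isopropoxy member being the lower.

For the 4-pyridyl member the barrier in free energy is 14.8 kcal/mol, for the isopropoxy member it is 8.7 kcal/mol, a gap of 6.1 kcal/mol with the isopropoxy member as the lower.

Going from electronic energy to free energy, the barrier of the 4-pyridyl member moves by -0.6 kcal/mol, that of the isopropoxy member by -0.6 kcal/mol: taken as the isopropoxy member's barrier less the 4-pyridyl member's, the gap is -6.1 kcal/mol before the change and after, the same to the tenth.

Taking the counted pairs of the class together, 212 pairs of 155 reactions, barriers move by 0.6 kcal/mol in the median, gaps by 0.4 kcal/mol, each taken without its sign; in eight of ten pairs the gap moves by 1.1 kcal/mol at most; 144 of the pairs have a gap that is called in electronic energy: in free energy the order is kept in 127 of these, turned round in none and too close to call in 17; this pair is one of those counted.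

As for a further pair of this class, the gap in free energy is usually found within 1.1 kcal/mol of the gap in electronic energy; against a gap's 0.4 kcal/mol, a barrier's own median move is 0.6 kcal/mol: more, but not twice as much; these numbers leave aside how near the harmonic treatment comes to the truth.

With 0.0 kcal/mol, the move of this pair's gap lies within the allowance of 1.1 kcal/mol; the pair's order holds: the isopropoxy member has the lower barrier in electronic energy and in free energy.

How often such an estimate holds was counted on some computed cases of the class; for further cases it may hold less often.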